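The ring of atoms in which the bonds change has six members at the transition state, of endo shape, in the reaction `N#Cc1cccc([C@@H:9]2[CH:2]=[CH:1][CH2:7][S@@:8](=O)[O:6]2)c1>>N#Cc1cccc(/[CH:9]=[CH:2]\[CH:1]=[CH2:7])c1.O=[S:8]=[O:6]`. The step drawn here, read from left to right, is a retro-hetero-Diels-Alder loss of sulfur dioxide from a sultine to a diene. The sultine `N#Cc1cccc([C@@H:9]2[CH:2]=[CH:1][CH2:7][S@@:8](=O)[O:6]2)c1` has a ring of six atoms, running O6, S8, C7, C1, C2, C9 and closing from C9 back to O6. S8 is a stereocentre: besides its ring bonds to O6 and C7, it bears one further oxygen, drawn with a double bond. C7 is a methylene group between S8 and C1. C1 and C2 each carry one hydrogen and share the double bond of the ring. C9 is the second stereocentre: it bears one hydrogen and an aryl ring with a cyano group in the meta position, and it is bonded to C2 and O6. Two bonds break, C7-S8 and C9-O6. C2-C9 rises to a double bond, C7-C1 rises to a double bond, and C1-C2 drops to a single bond. O6-S8 rises to a double bond. The diene `[CH2:7]=[CH:1]/[CH:2]=[CH:9]\c1cccc(C#N)c1` now has C7 as a terminal methylene end, and its aryl ring on C9 stands cis to C1 across the new double bond, as drawn. The second product, `O=[S:8]=[O:6]`, is sulfur dioxide, in which S8 bears two doubly bonded oxygens, O6 among them. Both barriers count from the reactant at its lowest located minimum, at B3LYP-D3(BJ)/def2-SVP in the gas phase, with geometries and harmonic frequencies of that level; in this class one molecule passes through the saddle point. No vibration is ever at rest; what all of them keep at absolute zero is the zero-point energy, and its change enters the barrier. For this step the calculation gives 20.8 kcal/mol in electronic energy and 19.3 kcal/mol with zero-point energy: its correction is -1.5 kcal/mol. 324 steps counted for the class: a median correction of -1.7 kcal/mol, four in five between -1.9 kcal/mol and -1.5 kcal/mol; this step's correction lies at the upper end of that range. On a further step of the class take 1.7 kcal/mol off the electronic barrier and keep a margin of 0.2 kcal/mol: that held in at least four of five counted steps. The rule's answer for this step is 19.1 kcal/mol, the calculated barrier 19.3 kcal/mol; they part by 0.2 kcal/mol: inside the margin.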